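Bonds to sort out in `O([C@]([NH2+:1]CCC)([O-:5])[C@@H](CC(=O)c1ccc(cc1)Cl)S[C@H](c1ccccc1)C)CC(F)(F)F.[nH:3]1[c:9](cccc1)=[O:8]>>c1cc(ccc1C(=O)C[C@@H](S[C@@H](C)c1ccccc1)[C@@]([NH:1]CCC)([OH:5])OCC(F)(F)F)Cl.c1cc[n:3][c:9]([OH:8])c1`: O5-H3 and H1-O8 form, N1-H1 and N3-H3 break. The change drawn is a proton relay by way of 2-pyridone that turns a zwitterionic tetrahedral adduct into the neutral form.

Now the neighbours of the reacting atoms. N1 carries the propyl group and a formal positive charge, and O5 carries a formal negative charge. Both sit on one tetrahedral carbon, which also holds the trifluoroethoxy oxygen and a carbon bearing the sulfur. In the pyridone, H3 sits on ring atom N3, and O8 sits on C9, the ring neighbour of N3. So H3 goes from N3 to O5, and H1 goes from N1 to O8. Between the drawn sides, O8-C9 drops to a single bond.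

Open questions: how do the four bonds compare at the transition state, and how high is the barrier for moving both protons in the same step?

Lengths come next. In the reactants, the calculation gives N1-H1 at 1.05 Å in the path's first minimum and an N3-H3 distance of 1.05 Å at the start of the path. On the forming side of the transition state, O5-H3 at the transition state, 1.15 Å, is shorter than H1-O8, 1.44 Å. On the breaking side, N3-H3 at the saddle point, 1.34 Å, is longer than N1-H1, 1.12 Å. For comparison, the product side has O5-H3 measuring 0.99 Å at the end of the path and an H1-O8 distance of 1.00 Å at the end of the path.

How far has each bond changed at the saddle point? For this question, the Wiberg bond orders were taken from GFN2-xTB. The two forming bonds appear as O5-H3 with a bond order of 0.50 in the transition structure and H1-O8 with a bond order of 0.22. The two breaking bonds appear as N1-H1 with a bond order of 0.66 and N3-H3 with a bond order of 0.37. And what about the carbon-oxygen bond of the pyridone? The optimised structure has O8-C9 with a bond order of 1.36.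

Now the energy: the measure is gas-phase free energy (298 K, 1 atm, Grimme's treatment of low modes), from the path's first minimum, if nothing else is said; at the reactant end the molecules lie together as a single complex. The coordinates and energies were obtained with OrbMol v2 (a neural network potential). How high is the step? The computation returns a barrier that comes to 1.0 kcal/mol. And how do the two sides compare? For the step as a whole, the computed value is a -2.4 kcal/mol reaction energy between the path's two minima, where the products stay together as one complex. One initial conformer underlies the barrier. The potential mimics ωB97M-V in def2-TZVPD. To agree with DFT on similar steps, the energy of the saddle point was lowered by three tenths of a kcal/mol.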